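`C[C:9]#[N+:6][CH2-:7].COC(=O)[C:4]#[N:2]`

Reading the drawing first: a methyl group sits on C9 and the ester group sits on C4, while C7 is a bare methylene end and N2 carries no substituent. The step as drawn: `C[C:9]#[N+:6][CH2-:7].COC(=O)[C:4]#[N:2]>>COC(=O)[C:4]1=[N:2][CH2:7][N:6]=[C:9]1C`. The step drawn here, read from left to right, is a 1,3-dipolar cycloaddition of a nitrile ylide to a cyano group.

On the left stand two separate molecules. `C[C:9]#[N+:6][CH2-:7]` is the nitrile ylide, a three-atom stretch C9, N6, C7 with a formal plus charge on N6 and a formal minus charge on C7; its two end atoms are the ones that react. `COC(=O)[C:4]#[N:2]` carries the cyano group, C4 triple-bonded to N2, on the carbonyl carbon of a methyl ester. On the right stands one neutral molecule, `COC(=O)[C:4]1=[N:2][CH2:7][N:6]=[C:9]1C`. Its ring has five members.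

Two bonds are new: C9-C4 forms between the ylide's methyl-bearing carbon and the cyano carbon, and C7-N2 forms between the methylene end and the cyano nitrogen. No bond is gone outright from the drawing. C4-N2, a triple bond on the left, is drawn as a double bond on the right, and the carbon-nitrogen triple bond of the ylide is likewise drawn as a double bond in the ring. Both formal charges are gone on the right. In the ring the two double bonds flank the new C9-C4 bond, and C7 lies between the two nitrogens as the ring's methylene.

In this class two molecules become one; the level is B3LYP-D3(BJ)/def2-SVP in the gas phase, for geometries and harmonic frequencies too; for both reaction energies the reactant side's energy is taken off the product side's: a difference between the separate, relaxed molecules of the two sides; 298.15 K, every species an ideal gas at 1 atm. This step's reaction energy is -69.3 kcal/mol in electronic energy and -50.7 kcal/mol in free energy: a correction of +18.6 kcal/mol. By itself the entropy term is +14.8 kcal/mol: of two molecules' translation and rotation only one molecule's is left in the product; the rest of the correction, +3.8 kcal/mol, is zero-point energy and thermal enthalpy. Taking every class together, over 22,021 computed steps in which two molecules become one, none larger than 28 non-hydrogen atoms, around a median of +18.1 kcal/mol, four in five of the corrections lie from +16.1 kcal/mol to +19.7 kcal/mol; for a similar step of a class not counted here: add 18.1 kcal/mol to its electronic reaction energy; margin 2.0 kcal/mol. That count is mostly of cycloadditions, though, and a whole class of any kind can lie outside its margin, often at about 15 kcal/mol. Counting this class alone, 39 steps give a median correction of +18.8 kcal/mol, four in five between +18.3 kcal/mol and +19.8 kcal/mol; this step lies inside that range. To estimate the reaction energy in free energy of a further step of this class, add 18.8 kcal/mol to its electronic reaction energy and allow 1.0 kcal/mol (how far that range reaches from its median); a margin here is on the correction alone, not on the reaction energy's own accuracy. Worked on this step, the rule by the count of molecules gives -51.2 kcal/mol; computed: -50.7 kcal/mol; 0.5 kcal/mol apart, inside the count's margin of 2.0 kcal/mol. The class's rule on this step: -69.3 kcal/mol plus 18.8 kcal/mol gives -50.5 kcal/mol, 0.2 kcal/mol from the computed -50.7 kcal/mol, inside the class's margin of 1.0 kcal/mol; of the two the class's rule lands nearer.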